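`CS(=O)(=O)N1N=C2CCCC[C@@H]2[C@H]1c1cc[c:4]([I:1])cc1.[Cu:3]<-1(<-[n]2ccccc2-c2cccc[n]21)[N:2]1CCCC1=O`

The organic partner is an aryl iodide, with I1 bonded to C4 of a benzene ring; the para carbon of that ring is bonded to a pyrazoline fused to a cyclohexane ring, with a methylsulfonyl group on one ring nitrogen. The step is drawn here: `CS(=O)(=O)N1N=C2CCCC[C@@H]2[C@H]1c1cc[c:4]([I:1])cc1.[Cu:3]<-1(<-[n]2ccccc2-c2cccc[n]21)[N:2]1CCCC1=O>>[Cu:3]<-1([I:1])([N:2]2CCCC2=O)(<-[n]2ccccc2-c2cccc[n]21)[c:4]1ccc(cc1)[C@@H]1[C@H]2CCCCC2=NN1S(=O)(=O)C`. The step is the cleavage of an aryl-halogen bond at a neutral copper complex, an oxidative addition. As drawn, Cu3-C4 and Cu3-I1 form while C4-I1 breaks. The neural network potential OrbMol v2 provided both geometries and energies. In the starting complex Cu3 carries bipyridine and a deprotonated pyrrolidinone. N2 is bonded to the carbonyl carbon of that lactam ring. At the start the two drawn molecules form one complex. The aryl halide is not yet bound to Cu3 at the start, and its approach is part of the climb. In the final drawing the metal carries the aryl carbon, the iodine, the amidate nitrogen and both bipyridine nitrogens.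

The forecaster had the drawing, the kind of step, the method and a note on the starting form, and no number. The forecaster took Cu3 as the electron-rich centre, held by the neutral bipyridine and fed by the anionic amidate through N2, and reasoned that this donation made the climb towards trivalent copper feasible while the metal's reluctance to give up its filled shell kept the step costly. It counted a further cost in bending the bipyridine away from its starting shape to accept a crowded product. It judged the C4-I1 bond weak and polarisable, the best case among halides, and treated the saturated para substituent as remote, with little effect on the ring. It pictured an insertion with Cu3 over C4 and the iodide departing, and, with the product uphill, placed the saddle late, with Cu3-C4 almost formed and C4-I1 well stretched. Starting from a bound side-by-side minimum, it reasoned, added somewhat to the climb, as the bending cost stayed. The product, it judged, gained strong bonds but lost the carbon-iodine bond and the favourable configuration of the metal, which put it moderately uphill.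

OrbMol v2 imitates ωB97M-V/def2-TZVPD; a small network taught at this level on similar steps corrected the electronic energies. All three points were computed with paired spins, as a singlet. Zero-point energy is left out of the electronic energies. The zero is the starting minimum, with gas-phase electronic energy. This step carries a 30.4 kcal/mol barrier. The barrier is counted from a single conformer and arrangement of the partners, and a lower one is not ruled out. The guess for the barrier, 24.0 kcal/mol, lay 6.4 kcal/mol too low. The step ends 24.9 kcal/mol above its start, and the final form carries an activation barrier of 5.5 kcal/mol for the way back. On the end minus the start the forecaster named 7.0 kcal/mol, which is 17.9 kcal/mol too low.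

Then comes the geometry, beginning with the bond being cleaved. C4-I1 reads 2.39 Å at the top of the barrier, against 2.09 Å in the starting form and 3.04 Å in the final form. For C4-I1 at the saddle the forecast came to 2.40 Å, 0.01 Å too long. Cu3-C4 is 2.08 Å at the top of the barrier and 1.90 Å in the final form. For Cu3-C4 at the saddle point the forecast was 2.00 Å, 0.08 Å too short. Cu3-I1 passes from 2.54 Å at the top of the barrier to 2.49 Å in the final form. The remaining distance and angles at the metal complete the picture. At the top of the barrier Cu3-N2 is 1.96 Å, in the final form 1.90 Å. The angle C4-Cu3-I1 passes from 61° at the top of the barrier to 86° in the final form, and the angle N2-Cu3-C4 is 95° at the top of the barrier and 84° in the final form. The remaining steps of the cycle were not computed. Copper holds one nitrogen of the chelating ligand only loosely at the end of this step.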